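A first look at the structures takes in the step `FC(F)(F)[C@H:9]([CH2:4][CH:3]=[CH2:7])[C:6](F)=[CH2:1]>>FC(F)(F)/[CH:9]=[C:6](/F)[CH2:1][CH2:7][CH:3]=[CH2:4]`. The forecaster reasoned that the two double bonds would each shift by one position along the chain. The step drawn here, read from left to right, is a Cope rearrangement. In the drawing, C9 bears the trifluoromethyl group and C6 bears the fluorine. C9 is a stereocentre in the reactant and a doubly bonded carbon in the product, where C6 keeps its fluorine and C1 and C7 are linked as two methylene groups. C7-C1 forms and C4-C9 breaks. C3-C4 and C9-C6 rise to double bonds, while C7-C3 and C6-C1 drop to single bonds. C7, C3, C4, C9, C6 and C1 make up the ring of six atoms at the transition state. On this path that ring is a boat: at the saddle point these atoms lie roughly as in the boat form of cyclohexane.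

The forecaster reasoned that the boat would bring filled orbitals of the two allyl halves into an antibonding relation. That cost should raise the barrier. The substituents should change it only modestly. The fluorine on C6 was expected to lend some stabilization to a partly delocalized transition state. The strongly withdrawing trifluoromethyl group on C9 should weaken C4-C9 slightly and lengthen that contact at the transition state. The forecaster judged that conjugation in the product would be too weak a pull to move the transition state away from the middle. It pictured a fairly synchronous transition state with a slight asymmetry. The forecaster concluded that C4-C9 would be somewhat longer than C7-C1, and that both would lie in the usual range for pericyclic partial bonds.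

The calculation locates a saddle point with a single imaginary frequency of 476i cm-1. Energies are given in electronic energy at ωB97M-V/def2-TZVP//B3LYP-D3(BJ)/def2-SVP in the gas phase and a barrier is counted from the reactant at its lowest located minimum, unless something else is named. The climb from the reactant to this saddle point comes out as a barrier of 43.2 kcal/mol in electronic energy above the reactant at its lowest located minimum at ωB97M-V/def2-TZVP//B3LYP-D3(BJ)/def2-SVP in the gas phase. The blind forecast of 42.0 kcal/mol for the barrier in electronic energy above the reactant at its lowest located minimum at ωB97M-V/def2-TZVP//B3LYP-D3(BJ)/def2-SVP in the gas phase was 1.2 kcal/mol too low, which counts as a hit. Across the whole step the calculation has a 0.3 kcal/mol reaction energy in electronic energy between the reactant and the product, each at its lowest located minimum at ωB97M-V/def2-TZVP//B3LYP-D3(BJ)/def2-SVP in the gas phase.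

Now the geometry of the ring. The optimised structure has a C7-C1 distance of 2.19 Å at the transition state. The forecast of 2.05 Å for C7-C1 was 0.14 Å too short, which counts as a hit. The bond that breaks begins with a C4-C9 distance of 1.55 Å at the reactant end of the path. Next comes a C4-C9 distance of 2.20 Å at the transition state. The forecast of 2.15 Å for C4-C9 was 0.05 Å too short, which counts as a hit. C7-C1 at the transition state, 2.19 Å, and C4-C9, 2.20 Å, are about the same. The motion across the saddle point involves both contacts: C7-C1 makes up 54% of the stretching of the two forming and breaking bonds in the imaginary mode, and C4-C9 makes up 46% of the stretching of the two forming and breaking bonds in the imaginary mode.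

How far have the bonds come at the saddle point? By bond order is meant the Wiberg bond order in the IAO basis, by charge the IAO charge, at B3LYP-D3(BJ)/def2-SVP. The two contacts appear as C7-C1 with a bond order of 0.41 at the transition state and C4-C9 with a bond order of 0.40. Around the ring stand C3-C4 with a bond order of 1.46 and C9-C6 with a bond order of 1.37. The pair drawn double in the reactant comes with C7-C3 with a bond order of 1.47 and C6-C1 with a bond order of 1.44. C7-C1 stands at 41% of its change in bond order, and C4-C9 stands at 58% of its change in bond order. On average the two forming and breaking bonds stand at 50% of their change in bond order. Along the path the bonds change in one stage. As to the place of the saddle point on the path, the blind forecast that the transition state would be central holds: the transition state is central.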